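`C=CC[N+:8](=[CH2:3])[O-:6].COC[CH:5]=[CH2:4]`

Let us start with the ring of five reacting atoms at the saddle point: C3, C4, C5, O6 and N8, in the exo arrangement. Three of them come from `C=CC[N+:8](=[CH2:3])[O-:6]`: the methylene carbon C3, the positively charged nitrogen N8 and the negatively charged oxygen O6. The other two are the alkene carbons of `COC[CH:5]=[CH2:4]`, the methylene end C4 and its neighbour C5, which carries the methoxymethyl group. We read the changes off the drawing. C3-C4 forms. O6-C5 forms. C3-N8 drops to a single bond, and C4-C5 drops to a single bond as well. What comes out is `C=CC[N:8]1[CH2:3][CH2:4][C@H:5](COC)[O:6]1`, with both formal charges gone and the allyl group still on N8, untouched.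

Now we want an energy for this. How high does the saddle point lie, and how does the answer depend on the level we ask? We fix our convention before writing anything down: barriers are counted from the separated molecules; unless something else is named they are given in electronic energy, in the gas phase, at B3LYP-D3(BJ)/def2-SVP. The saddle point and the minima on both sides were optimised at that level; every other level we name is a single point on those structures.

At the geometry's own level we write a 5.3 kcal/mol barrier in electronic energy above the separated molecules at B3LYP-D3(BJ)/def2-SVP in the gas phase. The product side enters as a reaction energy in electronic energy between the separate, relaxed molecules of the two sides at B3LYP-D3(BJ)/def2-SVP in the gas phase that comes to -35.6 kcal/mol.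

We change the basis set and keep everything else. The calculation then returns a 9.8 kcal/mol barrier in electronic energy above the separated molecules at B3LYP-D3(BJ)/def2-TZVP//B3LYP-D3(BJ)/def2-SVP in the gas phase. Set against our starting entry, in electronic energy in the gas phase, the change from B3LYP-D3(BJ)/def2-SVP to B3LYP-D3(BJ)/def2-TZVP//B3LYP-D3(BJ)/def2-SVP raises the barrier, counted from the separated molecules, by 4.4 kcal/mol. For the product side this level has a reaction energy in electronic energy between the separate, relaxed molecules of the two sides at B3LYP-D3(BJ)/def2-TZVP//B3LYP-D3(BJ)/def2-SVP in the gas phase that comes to -27.3 kcal/mol.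

Then we go back to the starting basis set and take the other functionals in turn. What do they make of the same saddle point? Next on the board is a 4.2 kcal/mol barrier in electronic energy above the separated molecules at PBE0-D3(BJ)/def2-SVP//B3LYP-D3(BJ)/def2-SVP in the gas phase. Here in electronic energy in the gas phase, the change from B3LYP-D3(BJ)/def2-SVP to PBE0-D3(BJ)/def2-SVP//B3LYP-D3(BJ)/def2-SVP lowers the barrier, counted from the separated molecules, by 1.2 kcal/mol. Beside it we note a reaction energy in electronic energy between the separate, relaxed molecules of the two sides at PBE0-D3(BJ)/def2-SVP//B3LYP-D3(BJ)/def2-SVP in the gas phase that comes to -42.6 kcal/mol.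

The remaining entry is a 7.5 kcal/mol barrier in electronic energy above the separated molecules at ωB97X-D/def2-SVP//B3LYP-D3(BJ)/def2-SVP in the gas phase. With it comes a reaction energy in electronic energy between the separate, relaxed molecules of the two sides at ωB97X-D/def2-SVP//B3LYP-D3(BJ)/def2-SVP in the gas phase that comes to -42.1 kcal/mol. As for the shift, in electronic energy in the gas phase, the change from B3LYP-D3(BJ)/def2-SVP to ωB97X-D/def2-SVP//B3LYP-D3(BJ)/def2-SVP raises the barrier, counted from the separated molecules, by 2.2 kcal/mol.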